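A: One bond to make and one to break in `CCO[C:6]1=[CH:3][C@@H:9]([Si:5](C)(C)C)[CH:4]=[CH:8]1>>CCO[C:6]1=[CH:8][C@H:4]([Si:5](C)(C)C)[CH:9]=[CH:3]1`: Si5-C4 forms and Si5-C9 breaks.

B: Where does the silicon start?

A: On C9, the one saturated carbon of the ring, which carries the trimethylsilyl group and a hydrogen.

B: And what does the ring look like around it?

A: Five carbons in the order C6, C3, C9, C4, C8, with C8 closing back on C6. C6 bears the ethoxy group and has a double bond to C3. C4 has a double bond to C8. C9 links the two double bonds.

B: C9 has two ring neighbours, C3 and C4. Which one takes the silicon?

A: C4, the carbon of the C4-C8 double bond that is bonded to C9. The silicon goes one ring position along and keeps its three methyl groups.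

B: With silicon on it, C4 has four single bonds. What happens to the double bonds?

A: Then C4-C8 drops to a single bond, and C8-C6 rises to a double bond. C6-C3 drops to a single bond, and C9-C3 rises to a double bond.

B: What does that leave?

A: A ring of five carbons with two double bonds again, one from C6 to C8 and one from C9 to C3, with C4 as the saturated carbon, holding silicon and a hydrogen. The ethoxy group stays on C6.

B: Then C4 stands where C9 stood, and C8 where C3 stood?

A: Yes, and the two structures as drawn have the same connections, with opposite handedness at the silicon-bearing carbon: they are mirror images.

B: Each number in a solvent rests on single points at the gas-phase geometries, in electronic energy at B3LYP-D3(BJ)/def2-SVP, and is set against the gas phase; the barrier is counted from the minimum at the reactant end of the path; up to 0.5 kcal/mol counts as about the same.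

A: For the passage of silicon from C9 to C4, the calculation finds a barrier of 14.7 kcal/mol in the gas phase.

B: With the conductor-like model, acetonitrile lowers the barrier by 0.2 kcal/mol; toluene lowers it by 0.1 kcal/mol: both count as about the same as in the gas phase.

A: With SMD, acetonitrile lowers the barrier by 0.3 kcal/mol; toluene lowers it by 0.1 kcal/mol: both count as about the same as in the gas phase.

B: Which of the two continuum models is used, the conductor-like one or SMD, moves the barrier by no more than 0.5 kcal/mol for either solvent.

A: The charges are IAO charges.

B: The labelled atoms are, as drawn, the ring carbons C3, C4, C6, C8 and C9 and the silicon Si5: at them Si5-C4 forms, Si5-C9 breaks, C9-C3 rises to a double bond, C8-C6 rises to a double bond, C4-C8 drops to a single bond and C6-C3 drops to a single bond.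

A: At the transition state the labelled atoms bear about as much charge, signs aside, as at the reactant end of the path.

B: Take 100 steps computed alike whose labelled atoms bear about as much charge, signs aside, at the transition state: acetonitrile in the conductor-like model lowers the barrier in 48 of them, leaves it about the same in 35 and raises it in 17; this step is among the 35 with about the same barrier; in SMD acetonitrile leaves this step's barrier about the same.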